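The question is how high the barrier of the step `[CH2:7]=[O+:2][O-:4].N#Cc1ccc([CH:1]=[CH2:6])cc1>>N#Cc1ccc([C@H:1]2[O:4][O:2][CH2:7][CH2:6]2)cc1` stands and what its transition state looks like.

The forecaster could see the two structures, the bonds that change, the level and the medium; it could see no number of the calculation. The step drawn here, read from left to right, is a 1,3-dipolar cycloaddition of a carbonyl oxide to an alkene. Partner A is `[CH2:7]=[O+:2][O-:4]`, which bears O2, O4 and C7, and partner B is `[CH2:6]=[CH:1]c1ccc(C#N)cc1`, which bears C1 and C6. Partner A is a chain of three heavy atoms, C7, O2 and O4, with a formal positive charge on O2 and a formal negative charge on O4. On the benzene ring of partner B a cyano group stands opposite the vinyl group, whose inner carbon is C1 and whose terminal carbon is C6. Two bonds form, C7-C6 and O4-C1. C7-O2 drops to a single bond, and C6-C1 drops to a single bond. O2 and O4 stay joined to each other, and the cyano group and the benzene ring stay as they are drawn. The product is drawn with a five-membered ring of two oxygen atoms and three carbon atoms.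

The forecaster pictured C7 as the electron-poor end of partner A and O4 as its electron-rich end. It reasoned that any partial positive character at C1 should spread into the aryl ring. It therefore expected C7 to attack the unsubstituted carbon C6, and it expected O4 to close onto C1 somewhat behind. The carbon-carbon bond should thus be the more advanced of the two, with the carbon-oxygen bond still long. The forecaster judged partner A highly reactive and this addition strongly exothermic, so it expected an early transition state with both new bonds still stretched. It reasoned that the cyano group should help slightly by making the alkene a better partner for the oxygen end. It expected the aryl group to stabilize the partial charge at C1 as well. The saddle point was expected to stand above the separated molecules.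

Now to the calculation, beginning with the geometry. The transition state has the endo shape. The path ends with C7-C6 measuring 1.54 Å at the product end of the path, and the optimised saddle point has C7-C6 measuring 2.51 Å at the transition state. The forecast of 2.25 Å for C7-C6 came out 0.26 Å too short. The second new bond ends the path with O4-C1 measuring 1.42 Å at the product end of the path, and the saddle point has O4-C1 measuring 2.53 Å at the transition state. The forecast of 2.35 Å for O4-C1 came out 0.18 Å too short.

Next comes the view from the bonds themselves. The bond orders are of Wiberg's kind, in the IAO basis and the charges are IAO charges, at B3LYP-D3(BJ)/def2-SVP. The saddle point has C7-C6 with a bond order of 0.18 at the transition state and O4-C1 with a bond order of 0.12. The drawn double bonds of the partners show C7-O2 with a bond order of 1.46 and C6-C1 with a bond order of 1.72. C7-C6 has covered 18% of the way to its product bond order, and O4-C1 has covered 12% of the way to its product bond order. On average the two forming bonds stand at 15% of their change in bond order, and the calculation gives a synchronicity of 0.79 at the transition state. The blind forecast that the transition state would be early holds: the saddle point is early.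

The energies come at the end, beginning with the whole step and closing on the barrier. The level is ωB97M-V/def2-TZVP//B3LYP-D3(BJ)/def2-SVP in the gas phase and the energies are given in electronic energy, unless something else is named; a barrier is counted from the separated molecules. For the whole step the calculation gives a reaction energy in electronic energy between the separate, relaxed molecules of the two sides at ωB97M-V/def2-TZVP//B3LYP-D3(BJ)/def2-SVP in the gas phase that comes to -70.4 kcal/mol. Next come the two partners at the saddle point, one at a time. Partner A needs 2.2 kcal/mol of electronic energy to distort partner A into its transition-state shape at B3LYP-D3(BJ)/def2-SVP in the gas phase. Partner B needs 1.0 kcal/mol of electronic energy to distort partner B into its transition-state shape at B3LYP-D3(BJ)/def2-SVP in the gas phase. Between the two stands an electronic interaction energy of -10.0 kcal/mol between the two distorted partners at the transition state at B3LYP-D3(BJ)/def2-SVP in the gas phase. The bound pair of partners faces a barrier of 2.8 kcal/mol in electronic energy above the complex of the two partners at ωB97M-V/def2-TZVP//B3LYP-D3(BJ)/def2-SVP in the gas phase. The second count of the same saddle point comes to a barrier of -4.0 kcal/mol in electronic energy above the separated molecules at ωB97M-V/def2-TZVP//B3LYP-D3(BJ)/def2-SVP in the gas phase. The blind forecast of 7.0 kcal/mol for the barrier in electronic energy above the separated molecules at ωB97M-V/def2-TZVP//B3LYP-D3(BJ)/def2-SVP in the gas phase came out 11.0 kcal/mol too high. The separated molecules first bind to a complex that lies 6.8 kcal/mol below them; the saddle point lies above that complex and below the separated molecules: hence the minus sign.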